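At the reactant end of the path lies `CCC1(C)C[C:1](=[O+:6][O-:8])C1`. Its skeleton is a four-membered carbon ring. One ring carbon carries an ethyl group and a methyl group, two methylene groups link it to the ring carbon across from it, and that second carbon is C1. On C1 sits a chain of two oxygen atoms. O6 is bound to C1 by a double bond and bears a formal positive charge. O8 is bound to O6 alone and bears a formal negative charge. O6 stands between C1 and O8, and no bond joins C1 to O8 at this end.

The step as drawn is `CCC1(C)C[C:1](=[O+:6][O-:8])C1>>CCC1(C)C[C:1]2(C1)[O:6][O:8]2`. As drawn, from left to right, this step is a closure of a carbonyl oxide to a dioxirane. On the right of the arrow, C1, O6 and O8 make up a three-membered ring, and this ring shares C1 with the four-membered carbon ring. Neither oxygen bears a formal charge there. The ethyl group, the methyl group and the two methylene groups are drawn alike on both sides, and the two oxygen atoms stay bonded to each other. There is a single molecule on each side of the arrow. The drawing therefore asks for one new bond: C1-O8 forms. C1-O6 drops to a single bond.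

Following the path calls for a convention. The setting, unless another is named: electronic energy, B3LYP-D3(BJ)/def2-SVP, the gas phase, with a barrier measured from the minimum at the reactant end of the path. Charges are IAO charges and bond orders are Wiberg bond orders in the IAO basis.

The atoms to look at are C1 and O8. At 4% of the stretch of the path in which the bonds change, the electronic energy at B3LYP-D3(BJ)/def2-SVP in the gas phase is 19.7 kcal/mol above the minimum at the reactant end of the path, with C1-O8 at 1.98 Å (bond order 0.36).

Where does the transition state lie? 7% of the stretch of the path in which the bonds change lies before the transition state. How far has the bond change come at that point? Judged by how far the bond change has come at the transition state, 11% (under 40% early, over 60% late), the transition state is early; the per cent of the stretch says where it lies on the way, which is another measure.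

How high is the barrier? The calculation gives a 19.7 kcal/mol barrier above the minimum at the reactant end of the path, in electronic energy at B3LYP-D3(BJ)/def2-SVP in the gas phase. Beside it stands a 17.0 kcal/mol barrier above the minimum at the reactant end of the path, in electronic energy at ωB97M-V/def2-TZVP//B3LYP-D3(BJ)/def2-SVP in the gas phase. The path has a single stage.

Where along the stretch does the change in C1-O8 reach its midpoint? C1-O8 is half changed at 40% of the stretch of the path in which the bonds change.

The bond to look at next is again C1-O8. At 96% of the stretch of the path in which the bonds change, the electronic energy at B3LYP-D3(BJ)/def2-SVP in the gas phase is 8.3 kcal/mol below the minimum at the reactant end of the path, with C1-O8 at 1.47 Å (bond order 0.89). At 96% of that stretch the path is not yet at its end: the energy there lies 13.1 kcal/mol above the minimum at the product end of the path. For the step as a whole, the calculation finds a reaction energy that comes to -21.4 kcal/mol between the minima at the two ends of the path, in electronic energy at B3LYP-D3(BJ)/def2-SVP in the gas phase.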